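`CC[C:9](C)=[N+:4]=[N-:7].FC[C:1]#[CH:8]`

What does one acetyl group on C9 do to this ring closure, and where in the transition state can you see it?

Start with the ethyl member, drawn here with its reacting atoms labelled: `CC[C:9](C)=[N+:4]=[N-:7].FC[C:1]#[CH:8]>>CC[C@:9]1(C)[N:4]=[N:7][C:1](CF)=[CH:8]1`. Read it from left to right. C9 carries a methyl group and an ethyl group and is double-bonded to N4, and N4 is joined to the end nitrogen N7. The partner has a triple bond C8-C1, with a hydrogen on C8 and a fluoromethyl group on C1. Two new bonds form, C9-C8 and N7-C1, and a ring of five atoms closes. In the product, C9-N4 is a single bond and C8-C1 a double bond.

Now look at the other member, `CC(=O)[C:9](C)=[N+:4]=[N-:7]`. An acetyl group stands where the ethyl group stood, and the partner is the same molecule. The change sits directly on C9, an atom that gains a bond. Three questions are open. What happens to the barrier? What happens at C9-C8, the new bond on the changed atom? And what happens at N7-C1, at the other end of the ring?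

Energies come in here, and one convention serves them: unless something else is named, an energy here is an electronic energy at ωB97M-V/def2-TZVP on geometries from B3LYP-D3(BJ)/def2-SVP in the gas phase and a barrier is counted from the separated molecules. What does the swap do? In the calculation, from the ethyl member to the acetyl member the barrier in electronic energy above the separated molecules at ωB97M-V/def2-TZVP//B3LYP-D3(BJ)/def2-SVP in the gas phase goes up by 6.0 kcal/mol, from 7.7 kcal/mol to 13.7 kcal/mol. A second computed pair sits beside that: the barrier in electronic energy above the separated molecules at B3LYP-D3(BJ)/def2-SVP in the gas phase for the acetyl member, 10.6 kcal/mol, is higher than that for the ethyl member, 4.7 kcal/mol.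

Go on to the transition states, where the reacting atoms form a ring of five atoms in each member; in the acetyl member the carbonyl group on C9 is s-trans. The acetyl group stands on C9. The next bond to ask about is C9-C8. How long is it in each member? C9-C8 at the transition state of the ethyl member, 2.22 Å, is longer than that bond at the transition state of the acetyl member, 2.18 Å. Then the other new bond: what distance do you find between N7 and C1? N7-C1 at the transition state of the ethyl member, 2.43 Å, is longer than that bond at the transition state of the acetyl member, 2.30 Å.

Lengths are one measure and bond orders another: the bond orders are of Wiberg's kind, in the IAO basis, at B3LYP-D3(BJ)/def2-SVP. How much of the bond change is done at this point? The mean share of their change in bond order that the two forming bonds have made at the transition state of the ethyl member, 23%, and that at the transition state of the acetyl member, 27%, are about the same. Where does that leave the two transition states on the path? The transition state is early in both members. And how evenly do the two new bonds share the work? The synchronicity at the transition state of the ethyl member, 0.78, is smaller than that at the transition state of the acetyl member, 0.85. Where does each step end, once the ring is closed? The reaction energy in electronic energy between the separate, relaxed molecules of the two sides at ωB97M-V/def2-TZVP//B3LYP-D3(BJ)/def2-SVP in the gas phase for the ethyl member, -62.6 kcal/mol, is lower than that for the acetyl member, -51.7 kcal/mol.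

Does the N7-C1 distance at the transition state go along with the barrier in this pair?

In this pair the lower barrier in electronic energy above the separated molecules at ωB97M-V/def2-TZVP//B3LYP-D3(BJ)/def2-SVP in the gas phase goes with the longer N7-C1 distance at the transition state.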